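What could the forecaster see, and what was hidden from it? It had the two drawn molecules, the product and the list of bonds that change; it had no energy, no length and no bond order. To fix the names: partner A is `[CH2:8]=O`, which bears H8 and C8, and partner B is `O=[C:4]=[N:3]O`, which bears N3 and C4. The whole change is written `O=[CH2:8].O=[C:4]=[N:3]O>>O=[CH:4][N:3](O)[CH:8]=O`. From the drawing alone, C8-H8 breaks, C4-H8 forms and N3-C8 forms, and the four named atoms C8, H8, C4 and N3 make up a ring of four atoms at the transition state.

What did it make of this? The forecaster reasoned that C4, placed between two electronegative atoms, should accept the hydrogen willingly. It thought that the hydroxyl group on N3 would temper the nucleophilicity of that nitrogen only slightly. The forecaster judged the other molecule to be a poor giver of its hydrogen, on the mistaken premise that nothing on C8 would stabilise positive character growing there; in fact a lone pair of the carbonyl oxygen can do so. The forecaster argued that a hydrogen bridging two carbons at a bent angle in so small a ring should make the climb costlier than a simple nucleophilic addition, and it thought that a stable product would keep the cost under that of plain homolysis. On geometry, it expected the bond from C8 to the hydrogen to be clearly stretched, and it expected the link from N3 to C8 to be still long. As to position, the forecaster held that the energy released would argue for an earlier structure, and it reasoned that the difficulty of the transfer would push the structure toward the middle, so it guessed central.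

What has to be known next is the geometry of the saddle point. The calculation gives lengths of 1.45 Å for C4-H8 and 1.92 Å for N3-C8 and 1.34 Å for C8-H8 at the transition state. For reference, it places C8-H8 at 1.12 Å at the reactant end of the path and N3-C8 at 1.39 Å at the product end of the path.

How far have the bonds changed there? A convention is needed for that: bond orders are Wiberg bond orders in the IAO basis and charges are IAO charges, at B3LYP-D3(BJ)/def2-SVP. On this count C8-H8 has made 46% of its change in bond order at the transition state, and N3-C8 has made 36% of its change in bond order. Across the set, the three forming and breaking bonds have made 40% of their change in bond order on average.

How high is the climb? Here too a convention is due: barriers are counted from the complex of the two partners; unless something else is named they are given in electronic energy, in the gas phase, at ωB97M-V/def2-TZVP//B3LYP-D3(BJ)/def2-SVP. The calculation gives a 45.3 kcal/mol barrier in electronic energy above the complex of the two partners at ωB97M-V/def2-TZVP//B3LYP-D3(BJ)/def2-SVP in the gas phase. For the whole change it gives a reaction energy of -32.6 kcal/mol in electronic energy between the minima at the two ends of the path at ωB97M-V/def2-TZVP//B3LYP-D3(BJ)/def2-SVP in the gas phase.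

Now the guesses, one at a time. On the height: the blind forecast of 40.0 kcal/mol for the barrier in electronic energy above the complex of the two partners at ωB97M-V/def2-TZVP//B3LYP-D3(BJ)/def2-SVP in the gas phase came out 5.3 kcal/mol too low. On the breaking bond: the blind forecast of 1.36 Å for C8-H8 at the transition state came out 0.02 Å too long, which counts as a hit. On the bond from the nitrogen: the forecast of 1.80 Å for N3-C8 came out 0.12 Å too short, which counts as a hit. On the place of the saddle point along the path: the blind forecast that the transition state would be central does not hold: the transition state is early.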